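`COC(=O)C[N+:4](=[CH2:3])[O-:8].C/[CH:5]=[CH:2]/C=O>>COC(=O)C[N:4]1[CH2:3][C@H:5](C)[C@@H:2](C=O)[O:8]1`

`C1CC1[N+:4](=[CH2:3])[O-:8].C/[CH:5]=[CH:2]/C=O>>C[C@H:5]1[CH2:3][N:4](C2CC2)[O:8][C@@H:2]1C=O`

The pair shown is made of two reactions of a single class: from left to right as drawn, a 1,3-dipolar cycloaddition of a nitrone to an alkene each time.

Both reactions have the same alkene on the left-hand side: C5-C2 is its double bond, with a methyl group on C5 and a formyl group on C2. Beside it stands a nitrone in each case, in which C3, a methylene end, is double-bonded to N4, and N4, with a positive formal charge, is singly bonded to O8, with a negative formal charge. The right-hand side of each reaction is one neutral molecule, a five-membered ring of N4, C3, C5, C2 and O8. Two bonds form in both members: C3-C5 forms between the methylene end and the methyl-bearing carbon, and O8-C2 forms between the oxygen and the formyl-bearing carbon. C3-N4 drops to a single bond, C5-C2 drops to a single bond, and the formal charges on N4 and O8 are gone. The one group that is changed is the third substituent on N4: the (methoxycarbonyl)methyl member carries a (methoxycarbonyl)methyl group there, the cyclopropyl member a cyclopropyl group. On both sides of each reaction, that group sits on N4 itself, an atom whose bonds change.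

The four reaction energies are electronic energies, computed at B3LYP-D3(BJ)/def2-SVP; right-hand side less left-hand side, taken between the separate, relaxed molecules of the two sides: that is either member's reaction energy; the four numbers rest on the structures optimised in the gas phase; lower means further towards the negative; at 1.0 kcal/mol or less apart, two reaction energies are too close to call. In the gas phase the (methoxycarbonyl)methyl member shows a reaction energy of -29.9 kcal/mol, the cyclopropyl member one of -25.5 kcal/mol: the (methoxycarbonyl)methyl member is lower in reaction energy by 4.4 kcal/mol. The (methoxycarbonyl)methyl member has a reaction energy of -26.4 kcal/mol in a conductor-like polarizable continuum model of toluene, the cyclopropyl member one of -23.3 kcal/mol: the (methoxycarbonyl)methyl member is lower in reaction energy by 3.1 kcal/mol. On paper, the cyclopropyl member's reaction forwards and the (methoxycarbonyl)methyl member's backwards add up to an exchange, whose energy is the cyclopropyl member's reaction energy less the (methoxycarbonyl)methyl member's. As the medium changes, the (methoxycarbonyl)methyl member's reaction energy shifts by +3.5 kcal/mol, the cyclopropyl member's by +2.2 kcal/mol; the difference was +4.4 kcal/mol and becomes +3.1 kcal/mol: a change of 1.3 kcal/mol. In this class, where 286 pairs of 353 reactions are counted, 0.4 kcal/mol is the median size of a difference's change, 2.1 kcal/mol that of a reaction energy's shift; in eight pairs out of ten the change is 0.7 kcal/mol or less; for the 195 pairs that can be ranked in the gas phase, the ranking in the conductor-like model of toluene is the same in 176, reversed in none and too close to call in 19; this pair was itself counted. Looking ahead to the next pair of this class, the difference in the conductor-like model of toluene can be put equal to the one in the gas phase, a rule that is off by 0.7 kcal/mol or less eight times out of ten; of the 195 ranked pairs the ranking survives in 176; for a single reaction energy the median shift is 2.1 kcal/mol, two times the difference's 0.4 kcal/mol or more; the counts compare one setting with the other and give no verdict on the continuum model. In this pair the difference changes by 1.3 kcal/mol, outside the rule's 0.7 kcal/mol; the (methoxycarbonyl)methyl member stays the lower member, in the gas phase and in the conductor-like model of toluene.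

How often such an estimate holds was counted on some computed cases of the class; for further cases it may hold less often.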